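Look at what sits on the reacting atoms in the reaction as drawn: `Br[c:9]1o[cH:8][cH:3][cH:2]1.C/[CH:4]=[CH:1]/C#N>>C[C@@H:4]1[C@:9]2(Br)O[C@@H:8]([CH:3]=[CH:2]2)[C@H:1]1C#N`. The step drawn here, read from left to right, is a Diels-Alder reaction.

What do you have on the left? One molecule is a furan, a five-membered ring of four carbons and one oxygen, with a bromine on C9. C9 and C8 are the two ring carbons bonded to that oxygen, and C8 carries a hydrogen. Its partner is a nitrile with a carbon-carbon double bond between C4 and C1: C4 carries a methyl group and a hydrogen, C1 carries a cyano group and a hydrogen, and the methyl and cyano groups lie trans across that bond. And on the right? A single molecule, a bicyclic ether. Which bonds are new? Two bonds form, C9-C4 and C8-C1, and none breaks. C4-C1 drops to a single bond. C9-C2 drops to a single bond, C3-C8 drops to a single bond, and C2-C3 rises to a double bond. What sits at the new bonds? C9 carries the bromine and the oxygen, and its new partner C4 carries the methyl group; C8 carries the same oxygen and a hydrogen, and its new partner C1 carries the cyano group. The oxygen bridges C9 and C8 across a six-membered carbon ring: C9, C4, C1, C8, C3, C2.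

By reaction energy is meant the difference between the separate, relaxed molecules of the two sides; electronic energies in the gas phase are used throughout; one set of geometries, optimised at B3LYP-D3(BJ)/def2-SVP, serves both levels. For this step the calculation gives a reaction energy of -11.5 kcal/mol at M06-2X/def2-TZVP and of -15.5 kcal/mol at ωB97M-V/def2-TZVP; that is a shift of -4.0 kcal/mol. Within the class, over 4,069 counted steps, the shift has its median at -2.7 kcal/mol; -4.1 kcal/mol to -1.8 kcal/mol holds eight of ten; this step, one of those counted, lies inside that span. For a further step of this class, the estimate of the reaction energy at ωB97M-V/def2-TZVP is the value at M06-2X/def2-TZVP less 2.7 kcal/mol, allowing 1.4 kcal/mol (how far that span reaches from its median); that margin is on the change of level alone. On this step: -11.5 kcal/mol less 2.7 kcal/mol gives -14.2 kcal/mol, where ωB97M-V/def2-TZVP gives -15.5 kcal/mol, 1.3 kcal/mol away, inside the margin.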